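Which bonds have to be made and broken in this step, `C/[N+:3]([CH2-:9])=[CH:1]/C#N.COC[C:5]#[CH:6]>>COC[C:5]1=[CH:6][CH2:9][N:3](C)[C@@H:1]1C#N`? Two bonds form, C1-C5 and C9-C6, and no bond breaks outright. C5-C6 changes from the triple bond of the alkyne to the double bond of the product.

So what are you looking at on each side? Take the nitrogen partner, `C/[N+:3]([CH2-:9])=[CH:1]/C#N`. N3 carries a methyl group, a positive formal charge and a double bond, and its neighbour C9 is a methylene end with a negative formal charge. C1, at the other end of this three-atom unit, carries one hydrogen and the cyano group. Now the alkyne, `COC[C:5]#[CH:6]`. C6 is the terminal carbon with its hydrogen, and C5 carries the methoxymethyl group.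

Which end meets which? Read the product, `COC[C:5]1=[CH:6][CH2:9][N:3](C)[C@@H:1]1C#N`. C1 is bonded to C5, and C9 is bonded to C6, so the two partners close a five-membered ring of N3, C1, C5, C6 and C9. Count the atoms: the nitrogen partner brings three to the ring, C1, N3 and C9, and the alkyne brings two, C5 and C6. N3 has three single bonds in the product, and the drawing shows no formal charge anywhere. The ring double bond lies between C5 and C6, the methoxymethyl group stands on C5 and the cyano group stands on C1, so you find these two groups on neighbouring ring atoms. C9 is a ring methylene between N3 and C6. C1 is drawn with a defined configuration, and it is the one stereocentre of the product.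

Energies are electronic, at B3LYP-D3(BJ)/def2-SVP; the barrier is counted from the complex of the two partners; each number in a solvent rests on single points at the gas-phase geometries and is set against the gas phase; 0.5 kcal/mol or less counts as about the same. In the calculation, this step has a barrier of 5.5 kcal/mol in the gas phase. With the conductor-like model, acetonitrile raises the barrier by 1.0 kcal/mol; toluene raises it by 0.5 kcal/mol: the second counts as about the same as in the gas phase. With SMD, acetonitrile raises the barrier by 1.2 kcal/mol; toluene raises it by 0.7 kcal/mol. The conductor-like model and SMD lie within 0.5 kcal/mol of each other in the barrier, for each solvent. Charges are IAO charges. The labelled atoms are N3, the two ends of the three-atom unit around it, C1 and C9, and the two alkyne carbons, C5 and C6; at them C1-C5 and C9-C6 form, and C5-C6 changes from a triple bond to a double bond. Signs aside, the labelled atoms bear 0.12 e less charge at the transition state than at the reactant end of the path. In every 100 steps computed alike whose labelled atoms bear over 0.10 e less charge, signs aside, at the transition state, acetonitrile in the conductor-like model lowers the barrier in 31, raises it in 33 and leaves it about the same in 36: this step belongs to the 33 with the higher barrier; in SMD acetonitrile raises this step's barrier.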